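`C[CH2:7][CH2:9][Se@:14](C)=[O:11]`

A: One position varies in this family: the atom bonded to C9, which departs with the leaving part. Four groups are tried there: methyl selenoxide, methyl sulfoxide, acetate and xanthate.

B: What stays fixed across the four?

A: The propyl chain and the outcome. Every member gives propene, `[CH2:9]=[CH:7]C`. H7-C7 breaks, the bond from C9 to the departing atom breaks, and C7-C9 rises to a double bond. H7 ends on a terminal atom of the leaving part, and the double bond to that atom drops to a single bond.

B: Take the methyl selenoxide member as drawn.

A: It is `C[CH2:7][CH2:9][Se@:14](C)=[O:11]>>C[CH:7]=[CH2:9].C[Se:14][OH:11]`. O11 sits directly on Se14. H7-O11 forms, C9-Se14 breaks and Se14-O11 drops to a single bond. The reacting atoms H7, C7, C9, Se14 and O11 close a ring of five.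

B: And the methyl sulfoxide member?

A: `C[CH2:7][CH2:9][S@@:14](C)=[O:13]` has the same layout, with S14 in place of selenium and O13 as the atom that receives H7. Again a ring of five.

B: Then the other two form a second group?

A: Yes. In the acetate member, `C[CH2:7][CH2:9][O:14][C:12](C)=[O:6]`, the atom on C9 is an oxygen, O14, and a carbonyl carbon, C12, stands between O14 and O6. H7-O6 forms, C9-O14 breaks, C12-O6 drops to a single bond and C12-O14 rises to a double bond. One added atom gives a ring of six. The xanthate member, `CS[C:1]([O:14][CH2:9][CH2:7]C)=[S:3]`, has the same six-atom ring through C1. There H7-S3 forms, with sulfur as the receiving atom, while C1-S3 drops to a single bond and C1-O14 rises to a double bond.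

B: Two groupings, then, by ring size and by the atom that takes H7. How high is each barrier?

A: A convention before any energy: unless something else is named, an energy here is an electronic energy at M06-2X/def2-TZVP on geometries from B3LYP-D3(BJ)/def2-SVP in the gas phase, and a barrier is counted from the reactant at its lowest located minimum. At this level the calculation gives, in rising order of the barrier: the methyl selenoxide member, 25.6 kcal/mol; the methyl sulfoxide member, 36.0 kcal/mol; the xanthate member, 47.2 kcal/mol; the acetate member, 55.7 kcal/mol.

B: How wide is that spread?

A: The same level gives a range of 30.1 kcal/mol between the lowest and the highest value of the barrier in the series.

B: Now the reaction energies. Where do the four stand?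

A: The calculation gives, in rising order of the reaction energy between the separate, relaxed molecules of the two sides at M06-2X/def2-TZVP: the methyl selenoxide member, 0.3 kcal/mol; the xanthate member, 13.4 kcal/mol; the methyl sulfoxide member, 17.0 kcal/mol, and the acetate member, 17.6 kcal/mol, about the same.

B: Does the reaction energy go along with the barrier among these four?

A: Among the four members, in four of the five pairs that differ in both, the lower barrier at M06-2X/def2-TZVP goes with the lower reaction energy between the separate, relaxed molecules of the two sides, in the other one with the higher; in one further pair the barrier differs though the reaction energy does not.

B: Turn to the saddle points. Where along the path do they lie?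

A: A note on terms: bond orders are Wiberg bond orders in the IAO basis and charges are IAO charges, at B3LYP-D3(BJ)/def2-SVP. By these measures, the transition state is central in all four members.

B: How evenly do the bonds change in the five-membered rings?

A: In the calculation, H7-O13, H7-C7 and C9-S14 are about equally far along at the transition state of the methyl sulfoxide member. For its neighbour, at the transition state of the methyl selenoxide member, H7-C7 and H7-O11 are about equally far along.

B: And the xanthate member, with sulfur taking the hydrogen?

A: At this level, at the transition state of the xanthate member, C9-O14 is further along than H7-S3, and at the transition state of the xanthate member, H7-C7 is less advanced than C9-O14.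

B: How long is the breaking bond to hydrogen across the four?

A: The optimised geometries give, in rising order of the length of H7-C7 at the transition state: the xanthate member, 1.24 Å; the methyl selenoxide member, 1.31 Å, and the acetate member, 1.32 Å, and the methyl sulfoxide member, 1.33 Å, about the same.

B: C9 is the carbon that the departing atom leaves. What charge does it carry at each saddle point?

A: The calculation gives, in rising order of the charge on C9 at the transition state: the methyl selenoxide member, -0.27 e, and the methyl sulfoxide member, -0.26 e, about the same; the xanthate member, -0.06 e, and the acetate member, -0.05 e, about the same.

B: Does that charge go along with the barrier?

A: Among the four members, in every pair that differs in both, the lower barrier in electronic energy above the reactant at its lowest located minimum at M06-2X/def2-TZVP//B3LYP-D3(BJ)/def2-SVP in the gas phase goes with the more negative charge on C9 at the transition state; in two further pairs the barrier differs though that charge does not.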